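On the board we draw the azide `COC[N:9]=[N+:7]=[N-:8]` and the alkene `C[C:5](C1CCC1)=[CH2:3]`. A methoxymethyl group sits on N9, at one end of the chain N9, N7, N8, and N8 at the other end carries no group at all. On the alkene, C5 bears a methyl group and a cyclobutyl ring, while C3 is a bare methylene end. Let us write the whole step out: `COC[N:9]=[N+:7]=[N-:8].C[C:5](C1CCC1)=[CH2:3]>>COC[N:9]1[N:7]=[N:8][C@:5](C)(C2CCC2)[CH2:3]1`. As drawn, from left to right, this step is a 1,3-dipolar cycloaddition of an azide to an alkene.

Reading the drawing, we see that two bonds form, N9-C3 and N8-C5, and that C3-C5 and N9-N7 each drop to a single bond. The product ring has five atoms, and C5 now carries four carbon or nitrogen neighbours.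

What height should we pencil in? The forecaster reasoned that an alkene with no activating group would leave the barrier to the cost of bending the azide and pyramidalizing the alkene carbons. The methyl and cyclobutyl groups on C5 should raise that barrier somewhat. With N9 going to the unsubstituted C3, the penalty should stay moderate. The forecaster reasoned that turning the alkene pi bond and one nitrogen pi bond into two new single bonds would be clearly favourable. Building a quaternary carbon at C5 should temper that slightly.

Now we fix what we are counting. What follows is electronic energy at ωB97M-V/def2-TZVP on geometries from B3LYP-D3(BJ)/def2-SVP in the gas phase, with each barrier counted from the separated molecules, wherever nothing else is named.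

The calculation finds a 21.1 kcal/mol barrier above the separated molecules, in electronic energy at ωB97M-V/def2-TZVP//B3LYP-D3(BJ)/def2-SVP in the gas phase. The blind forecast of 24.0 kcal/mol for the barrier in electronic energy above the separated molecules at ωB97M-V/def2-TZVP//B3LYP-D3(BJ)/def2-SVP in the gas phase lies 2.9 kcal/mol over the calculated value.

Let us walk through the kinds of energy for this same saddle point. With zero-point energy on the board we have a 22.1 kcal/mol barrier above the separated molecules, in electronic energy with zero-point energy at ωB97M-V/def2-TZVP//B3LYP-D3(BJ)/def2-SVP in the gas phase. Enthalpy comes in as a 21.6 kcal/mol barrier above the separated molecules, in enthalpy at ωB97M-V/def2-TZVP//B3LYP-D3(BJ)/def2-SVP in the gas phase. The harmonic free energy stands at a 35.1 kcal/mol barrier above the separated molecules, in free energy (harmonic, 1 atm) at ωB97M-V/def2-TZVP//B3LYP-D3(BJ)/def2-SVP in the gas phase. Treating the low modes after Grimme, we write a 35.8 kcal/mol barrier above the separated molecules, in free energy (low modes after Grimme, 1 atm) at ωB97M-V/def2-TZVP//B3LYP-D3(BJ)/def2-SVP in the gas phase.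

The standard state of a dissolved species is the fixed concentration at which its free energy is quoted. Taking the molar standard state, the harmonic treatment shows a 33.2 kcal/mol barrier above the separated molecules, in free energy (harmonic, 1 M) at ωB97M-V/def2-TZVP//B3LYP-D3(BJ)/def2-SVP in the gas phase. The low-mode treatment there comes to a 33.9 kcal/mol barrier above the separated molecules, in free energy (low modes after Grimme, 1 M) at ωB97M-V/def2-TZVP//B3LYP-D3(BJ)/def2-SVP in the gas phase.

Where do we start the count? The two partners also form a complex, and from that minimum we have a 25.4 kcal/mol barrier above the complex of the two partners, in electronic energy at ωB97M-V/def2-TZVP//B3LYP-D3(BJ)/def2-SVP in the gas phase. From the same complex, the low-mode free energy stands at a 27.6 kcal/mol barrier above the complex of the two partners, in free energy (low modes after Grimme, 1 atm) at ωB97M-V/def2-TZVP//B3LYP-D3(BJ)/def2-SVP in the gas phase. Counted from the complex of the two partners the barrier in electronic energy at B3LYP-D3(BJ)/def2-SVP in the gas phase is 6.9 kcal/mol higher than counted from the separated molecules. The depth of the complex is no sharp number here: in a double-zeta basis close partners borrow each other's basis functions, and that lowers both the complex and the transition state by a few kcal/mol against the separated molecules.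

And where does the step lead? The path ends with a reaction energy of -29.7 kcal/mol between the minima at the two ends of the path, in electronic energy at ωB97M-V/def2-TZVP//B3LYP-D3(BJ)/def2-SVP in the gas phase. The smaller basis shows a reaction energy of -24.6 kcal/mol between the minima at the two ends of the path, in electronic energy at B3LYP-D3(BJ)/def2-SVP in the gas phase. The two sides have a reaction energy of -34.8 kcal/mol between the separate, relaxed molecules of the two sides, in electronic energy at ωB97M-V/def2-TZVP//B3LYP-D3(BJ)/def2-SVP in the gas phase. The blind forecast of -29.0 kcal/mol for the reaction energy in electronic energy between the separate, relaxed molecules of the two sides at ωB97M-V/def2-TZVP//B3LYP-D3(BJ)/def2-SVP in the gas phase lies 5.8 kcal/mol over the calculated value.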